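`c1ccc([C:9]#[N+:2][CH2-:4])cc1.C[C:1]#[C:6]c1ccoc1`

Two bonds have to be made, C9-C1 and C4-C6, in `c1ccc([C:9]#[N+:2][CH2-:4])cc1.C[C:1]#[C:6]c1ccoc1>>C[C:1]1=[C:6](c2ccoc2)[CH2:4][N:2]=[C:9]1c1ccccc1`. The step drawn here, read from left to right, is a 1,3-dipolar cycloaddition of a nitrile ylide to an alkyne.

Notes to self, molecule by molecule. The nitrile ylide is `c1ccc([C:9]#[N+:2][CH2-:4])cc1`: a chain of three atoms, C9, N2 and C4. C9 carries an unsubstituted phenyl ring and is triply bonded to N2. N2 has the formal plus charge as drawn, and C4, a methylene end with two hydrogens, has the formal minus charge, so the molecule is neutral overall. The two outer atoms of the chain are C9 and C4, and those are the two atoms that take on new partners.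

The alkyne is `C[C:1]#[C:6]c1ccoc1`, an internal one with no hydrogen on either triple-bond carbon. C1 bears a methyl group. C6 bears a furan ring, attached through a ring carbon that has one further ring carbon between it and the oxygen. None of the atoms of the phenyl or furan ring is labelled, and the bond changes all lie outside those rings.

The pairing as drawn: C9 goes to C1, the methyl-bearing alkyne carbon, and C4 goes to C6, the furan-bearing one. C1-C6 drops to a double bond. Nothing breaks outright, and every atom of both molecules ends up in the one product.

That product, `C[C:1]1=[C:6](c2ccoc2)[CH2:4][N:2]=[C:9]1c1ccccc1`, has a new ring of five atoms, four carbons and one nitrogen. In it C4 is a methylene between N2 and C6, N2 has a double bond to C9 and carries no formal charge, C9 has its phenyl ring, C1 its methyl group and C6 its furan ring.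

Both barriers count from the separated molecules, at B3LYP-D3(BJ)/def2-SVP, with geometries and harmonic frequencies of that level, as ideal gases at 298.15 K and 1 atm each; in this class two molecules meet at the saddle point. Added here are the changes in zero-point energy and thermal enthalpy and the entropy term, which is minus the temperature times the change in entropy. A correction of +13.5 kcal/mol leads from 8.2 kcal/mol in electronic energy to 21.7 kcal/mol in free energy. The entropy term alone comes to +13.0 kcal/mol: at the saddle point two molecules move as one unit, and free motion has turned into vibration. 31 reactions of the class are counted: their median correction is +12.4 kcal/mol, and four of five run from +11.3 kcal/mol to +13.9 kcal/mol; here it lies inside that range. Adding 12.4 kcal/mol to the electronic barrier of each of these reactions gave the one in free energy to within 1.5 kcal/mol in at least four cases in five: the margin to keep. This reaction's own sum, 20.6 kcal/mol, misses the computed 21.7 kcal/mol by 1.1 kcal/mol: inside the margin.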